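`C[C:2]1(C)[C:6](=O)[O:5][C@@H:9]1C1CC1`

Two methyl groups sit on C2, a cyclopropyl group and one hydrogen sit on C9, and a carbonyl oxygen sits on C6, all around one small ring: `C[C:2]1(C)[C:6](=O)[O:5][C@@H:9]1C1CC1>>C[C:2](C)=[C:6]=O.C1CC1[CH:9]=[O:5]`. As drawn, from left to right, this step is a [2+2] cycloreversion of a beta-lactone to a ketene and a carbonyl compound.

The ring of the reactant, `C[C:2]1(C)[C:6](=O)[O:5][C@@H:9]1C1CC1`, has four members. Going round it, C2 is bonded to C6, C6 to O5, O5 to C9, and C9 back to C2. C2 is a quaternary carbon: beyond its two ring bonds it bears the two methyl groups and carries no hydrogen. C6 is the ester carbon, and its carbonyl oxygen has no label because that oxygen is a bystander in the drawing, double-bonded to C6 on both sides of the arrow. O5 is the ring oxygen, with one single bond to C6 and one to C9. C9 is the one stereocentre of the reactant. The cyclopropyl group on C9 and the two methyl groups on C2 are drawn unchanged on both sides of the arrow.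

Two bonds break, C2-C9 and O5-C6. They are opposite edges of the ring, so it comes apart into two fragments, C2 with C6 and C9 with O5. The two ring bonds that remain each rise to a double bond: C2-C6 and C9-O5. In `C[C:2](C)=[C:6]=O`, C6 now bears two double bonds, one to C2 and one to its oxygen. In `C1CC1[CH:9]=[O:5]`, C9 is an aldehyde carbon bearing O5, its hydrogen and the cyclopropyl group.

Counted from the reactant at its lowest located minimum: electronic energies, gas phase, geometries from B3LYP-D3(BJ)/def2-SVP throughout. From B3LYP-D3(BJ)/def2-SVP to B3LYP-D3(BJ)/def2-TZVP this step's barrier goes from 53.0 kcal/mol to 49.5 kcal/mol: by -3.5 kcal/mol. For that change the class's median is -2.7 kcal/mol over 161 steps computed alike; eight of ten lie between -3.6 kcal/mol and -2.3 kcal/mol; this step lies inside that span. A next step of this class computed alike: its barrier at B3LYP-D3(BJ)/def2-SVP plus the class's median, give or take 0.9 kcal/mol, is what to expect at B3LYP-D3(BJ)/def2-TZVP: it held in eight of ten or more of these steps. This step's own sum, 50.3 kcal/mol, misses its barrier at B3LYP-D3(BJ)/def2-TZVP by 0.8 kcal/mol: within the allowance. On the same geometries the more reliable ωB97M-V/def2-TZVP gives this step a barrier of 59.2 kcal/mol.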